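The question is what the two molecules of `[CH2:8]=[S+:2][O-:5].COC(=O)[C:4]#[C:6]C(F)(F)F>>COC(=O)[C:4]1=[C:6](C(F)(F)F)[CH2:8][S:2][O:5]1` become, bond by bond.

In `[CH2:8]=[S+:2][O-:5]`, C8 is a methylene end, double-bonded to S2, which carries a formal positive charge and holds O5, which carries a formal negative charge. In `COC(=O)[C:4]#[C:6]C(F)(F)F`, the triple bond C6-C4 has a methyl ester group on C4 and a trifluoromethyl group on C6. The ester group is attached through its carbonyl carbon and the trifluoromethyl group through its own carbon, so each alkyne carbon holds a carbon substituent and neither holds a hydrogen.

As drawn, from left to right, this step is a 1,3-dipolar cycloaddition of a sulfine (a thiocarbonyl oxide) to an alkyne.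

The right side is one molecule, `COC(=O)[C:4]1=[C:6](C(F)(F)F)[CH2:8][S:2][O:5]1`, a five-membered ring of C4, C6, C8, S2 and O5 that carries no formal charge. Two bonds are new: C8-C6 joins the methylene end to the carbon bearing the trifluoromethyl group, and O5-C4 joins the oxygen to the carbon bearing the ester group. No bond breaks. C8-S2 drops to a single bond, and C6-C4 stands as a double bond inside the ring.

The geometries come from B3LYP-D3(BJ)/def2-SVP and stay the same at both levels; the comparison is of electronic energies in the gas phase; by reaction energy is meant the difference between the separate, relaxed molecules of the two sides. This step's reaction energy is -70.6 kcal/mol at B3LYP-D3(BJ)/def2-SVP and -50.5 kcal/mol at B3LYP-D3(BJ)/def2-TZVP; the shift is +20.1 kcal/mol. Within the class, over 679 counted steps, shifts run from +17.7 kcal/mol to +20.7 kcal/mol in eight cases of ten, with a median of +19.0 kcal/mol; among those counted, this step lies inside that span. As to a further step of the class, add 19.0 kcal/mol to its reaction energy at B3LYP-D3(BJ)/def2-SVP to estimate the one at B3LYP-D3(BJ)/def2-TZVP, with a margin of 1.7 kcal/mol (how far that span reaches from its median); what the margin covers is the shift's spread among the counted steps, not the error of either level. Worked on this step, -70.6 kcal/mol plus 19.0 kcal/mol makes -51.6 kcal/mol; the calculation at B3LYP-D3(BJ)/def2-TZVP has -50.5 kcal/mol; the difference, 1.1 kcal/mol, is inside the margin.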